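Notes for later, reactant end of the path first. The whole step as drawn: `CCC[C:1]1=[C:7](C)[C@@H:9]2CC[C@H:5]1[C:6]2=[O:3]>>CCC[C:1]1=[CH:5]CC[CH:9]=[C:7]1C.[C-:6]#[O+:3]`. The step drawn here, read from left to right, is a cheletropic loss of carbon monoxide from a cyclic ketone to a diene.

Read the left side atom by atom. The skeleton is bicyclic: a six-membered carbon ring with a carbonyl carbon bridging two of its ring atoms. That carbonyl carbon is C6, double-bonded to O3, and its only other neighbours are C5 and C9. Both of those are ring-junction carbons with one hydrogen each, and both are stereocentres as drawn. C5 is bonded to C1, C9 is bonded to C7, and C1 and C7 share the one carbon-carbon double bond of the reactant. C1 carries the propyl chain, C7 the methyl group. Two methylene groups run from C5 to C9 and close the other side of the ring.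

Now the right side. The organic product is a six-membered ring with two carbon-carbon double bonds, and carbon monoxide stands apart as its own molecule. C9-C6 and C5-C6 break, so C6 leaves with O3 and nothing else. C9-C7 rises to a double bond, C1-C5 rises to a double bond, and C7-C1 drops to a single bond. C7-C1 is then the link between the two new double bonds. C6-O3 is drawn double on the left and triple on the right. C5 and C9 each keep their hydrogen, and C1 and C7 carry none on either side. The two methylene groups, the propyl chain and the methyl group stay as they are. That is six bonds in all: two that break and four that change order.

Open questions. Where on the stretch in which the bonds change does the transition state lie? How long are the two bonds to C6 there, and how high is the barrier? Do C9-C6 and C5-C6 change together, or one after the other? And how do the two ends of the path stand against each other?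

Conventions for everything below. Energies are given in electronic energy at B3LYP-D3(BJ)/def2-SVP in the gas phase, unless something else is named, and a barrier is counted from the minimum at the reactant end of the path. Bond orders are Wiberg bond orders in the IAO basis.

Look at the two bonds to C6 near the start of the stretch. At 2% of the stretch of the path in which the bonds change the electronic energy at B3LYP-D3(BJ)/def2-SVP in the gas phase is 10.8 kcal/mol above the minimum at the reactant end of the path, with C9-C6 at 1.61 Å (bond order 0.87), C5-C6 at 1.63 Å (0.86).

Next, find the top of the profile and its place along the stretch. The transition state lies at 48% of the stretch of the path in which the bonds change. Judged by how far the bond changes have come, the transition state is central.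

Back to the two bonds to C6, this time at the saddle point itself. At 48% of the stretch of the path in which the bonds change the electronic energy at B3LYP-D3(BJ)/def2-SVP in the gas phase is 36.6 kcal/mol above the minimum at the reactant end of the path, with C9-C6 at 2.08 Å (bond order 0.41), C5-C6 at 2.10 Å (0.40). The climb comes out as a barrier of 36.6 kcal/mol in electronic energy above the minimum at the reactant end of the path at B3LYP-D3(BJ)/def2-SVP in the gas phase. Right beside it stands a barrier of 40.0 kcal/mol in electronic energy above the minimum at the reactant end of the path at ωB97M-V/def2-TZVP//B3LYP-D3(BJ)/def2-SVP in the gas phase.

Now the matter of order for the pair. Along the path C5-C6 and C9-C6 change together. C9-C6 reaches half of its change at 44% of the stretch of the path in which the bonds change, and C5-C6 reaches half of its change at 43% of that stretch. C5-C6 and C9-C6 are about equally far along at the transition state.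

The thing to look at next is the same pair on the far side of the saddle, where C6 and O3 are parting from the ring. At 97% of the stretch of the path in which the bonds change the electronic energy at B3LYP-D3(BJ)/def2-SVP in the gas phase is 21.0 kcal/mol above the minimum at the reactant end of the path, with C9-C6 at 2.62 Å (bond order 0.06), C5-C6 at 2.63 Å (0.06).

The point at 97% of that stretch is not the path's end: its energy stands 11.8 kcal/mol above the minimum at the product end of the path. Next comes a reaction energy in electronic energy between the minima at the two ends of the path at B3LYP-D3(BJ)/def2-SVP in the gas phase that comes to 9.2 kcal/mol.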